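`Fc1ccc([NH2+:9][BH3-:4])cc1.C[N:6]=[CH2:7]`

You have four bonds to find, H9-N6, H4-C7, H9-N9 and B4-H4, in this drawing: `Fc1ccc([NH2+:9][BH3-:4])cc1.C[N:6]=[CH2:7]>>Fc1ccc([NH:9][BH2:4])cc1.C[NH:6][CH3:7]`. The step drawn here, read from left to right, is a transfer of two hydrogens from an amine borane to an imine. Which of the four are new? H9-N6 and H4-C7 stand on the product side alone. H9-N9 and B4-H4 stand on the reactant side alone. What is the amine borane? It has a benzene ring with a fluorine para to N9. N9 bears that ring, H9, one further hydrogen and B4, and it carries a formal positive charge. B4 bears H4 and two further hydrogens, and it carries a formal negative charge. And the imine? N6 has a methyl group and a double bond to C7, and C7 has two hydrogens. Now turn to the products. In the boron product, N9 bears the ring, one hydrogen and B4, and B4 bears two hydrogens, with no formal charge on either atom. The other product is dimethylamine: N6 bears the former H9 and two methyl groups. C7 is one of those methyl groups, and H4 is its third hydrogen. C7-N6 drops to a single bond. The two levels differ in how the energy is computed, not in the structures: the geometries are those of B3LYP-D3(BJ)/def2-SVP; the comparison is of electronic energies in the gas phase; each reaction energy is taken between the separate, relaxed molecules of the two sides. The reaction energy of this step is -34.9 kcal/mol at M06-2X/def2-TZVP, -33.1 kcal/mol at ωB97M-V/def2-TZVP; the shift is +1.8 kcal/mol. Within the class, over 127 counted steps, the shift has a median of +1.2 kcal/mol, eight of ten from +0.8 kcal/mol to +1.6 kcal/mol; among those counted, this step lies over that span. For a further step of this class, its reaction energy at M06-2X/def2-TZVP plus 1.2 kcal/mol stands for the one at ωB97M-V/def2-TZVP, give or take 0.4 kcal/mol, that span's farthest reach from its median; such a margin covers the move from one level to the other and says nothing of the error left at the second. For this step the rule yields -34.9 kcal/mol plus 1.2 kcal/mol, that is -33.7 kcal/mol; at ωB97M-V/def2-TZVP the calculation gives -33.1 kcal/mol; the two values lie 0.6 kcal/mol apart, outside the margin.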